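The forecaster in this case could see the structures, the bonds that change, the level and the medium; it could see no energy and no distance. The reaction as drawn is `N(/OC(C)=O)=C1\C(=N[c:1]2c1cc[cH:9][cH:4]2)c1c2c([nH]c1O)cc(F)cc2.F[C:8](F)F>>Oc1c(c2c(cc(cc2)F)[nH]1)C1=N[C:1]2C(=CC=[CH:9][C@@H:4]2[C:8](F)(F)F)/C1=N\OC(C)=O`. In kind, the step is an addition of a small carbon radical to a carbon of a six-membered aromatic ring. The six-membered ring that is attacked holds C1, C4 and C9. C4 bears a hydrogen and stands between C1 and C9, and C1 carries the ring nitrogen. The new bond is C4-C8, with C8 the carbon of the trifluoromethyl radical. C1-C4 and C4-C9 each drop to a single bond. As drawn, the product holds a hydrogen and the trifluoromethyl group on C4, with the radical centre on C1. The substrate also carries an oxime ester group and a fluorinated hydroxyindole unit, both on the five-membered ring fused to the attacked ring.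

The forecaster reasoned that the trifluoromethyl radical would be reactive and strongly electrophilic. It reasoned that the strong new carbon-carbon bond should make the step release energy and the transition state early. The forecaster argued that the imine and oxime ester groups would pull electrons from the ring and should raise the barrier a little. It judged that the conjugated system and the polarisable hydroxyindole unit would stabilise the developing radical and partly offset that pull. The forecaster assumed that dispersion attraction between the radical and the large flat molecule would lower the energy relative to the separated species. It concluded that the barrier should stay above zero. The forecaster inferred that the forming bond should be long at an early transition state, beyond a normal single bond.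

How high does the barrier lie, then? Gas-phase electronic energy is meant, measured from the separated molecules. Both geometries and energies rest on OrbMol v2, a neural network potential. The calculation shows a 3.0 kcal/mol barrier. The blind forecast of 3.0 kcal/mol for the barrier is exactly the calculated value. The step as a whole carries a -27.7 kcal/mol reaction energy between the separate, relaxed molecules of the two sides. A single initial conformer stands behind the barrier.

Now the geometry, beginning with the ring. Here the optimised structures have C1-C4 of length 1.38 Å at the start of the path, a C1-C4 distance of 1.40 Å in the transition state and a C1-C4 distance of 1.49 Å at the path's end. The other ring bond at C4 shows C4-C9 at 1.39 Å at the start of the path, a C4-C9 distance of 1.41 Å at the transition state and a C4-C9 distance of 1.51 Å at the end of the path. How long is the new bond? For this bond the computed structures hold a C4-C8 distance of 1.53 Å at the path's end and a C4-C8 distance of 2.24 Å in the transition structure. The guess of 2.32 Å for C4-C8 is 0.08 Å longer than the calculated value. The potential was fitted to ωB97M-V with def2-TZVPD. The energy of the separated reactants was raised by four tenths of a kcal/mol, to agree with DFT on related steps.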